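The bonds to be made in `Fc1ccccc1[C:3]#[N+:1][S-:7].c1coc([C:4]#[CH:5])n1>>Fc1ccccc1-[c:3]1[n:1][s:7][c:4](-c2ncco2)[cH:5]1` are C3-C5 and S7-C4. Neither partner loses a bond outright. Two further bonds, C3-N1 and C5-C4, stay in place and are drawn as triple bonds on the left and as ring bonds on the right. The nitrile sulfide `Fc1ccccc1[C:3]#[N+:1][S-:7]` offers a chain of three reacting atoms: C3 carries the fluorophenyl ring and is triple-bonded to N1, N1 bears a positive formal charge, and S7, bonded to N1, bears a negative one. The alkyne `c1coc([C:4]#[CH:5])n1` offers two carbons: C4 carries the oxazole ring, and C5 is the terminal carbon with its hydrogen. The ends of the chain, C3 and S7, are the atoms that take up the alkyne carbons, C3 at C5 and S7 at C4. N1 gains no new bond and stays between C3 and S7. The product `Fc1ccccc1-[c:3]1[cH:5][c:4](-c2ncco2)[s:7][n:1]1` holds a new five-membered ring. Going round this ring from N1, the atoms run S7, C4, C5, C3 and back to N1. The fluorophenyl ring stays on C3, the oxazole ring stays on C4, and C5 keeps its hydrogen.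

As drawn, from left to right, this step is a 1,3-dipolar cycloaddition of a nitrile sulfide to an alkyne.

Four questions are open. Where along the path does the transition state lie? How high is the barrier? Do the two new bonds change together or one after the other? How many stages does the path have?

For the energies that come next, the level is B3LYP-D3(BJ)/def2-SVP in the gas phase and the energies are given in electronic energy, unless something else is named; a barrier is counted from the complex of the two partners. For the bonds, the bond orders are of Wiberg's kind, in the IAO basis. The part of the path to watch is the stretch in which the bonds change, and two distances with their bond orders mark it, those of C3-C5 and S7-C4. Take these two distances at the opening of the stretch. At 1% of the stretch of the path in which the bonds change the electronic energy at B3LYP-D3(BJ)/def2-SVP in the gas phase is 11.9 kcal/mol above the complex of the two partners, with C3-C5 at 2.74 Å (bond order 0.06), S7-C4 at 2.91 Å (0.07).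

The next thing to locate on this stretch is the saddle point. The transition state lies at 27% of the stretch of the path in which the bonds change. Judged by how far the bond changes have come, the transition state is early. The climb to this saddle point comes out as a 14.7 kcal/mol barrier in electronic energy above the complex of the two partners at B3LYP-D3(BJ)/def2-SVP in the gas phase, and as a 17.3 kcal/mol barrier in electronic energy above the complex of the two partners at ωB97M-V/def2-TZVP//B3LYP-D3(BJ)/def2-SVP in the gas phase.

Then comes the matter of the two new bonds. At the transition state, S7-C4 and C3-C5 are about equally far along. Each of them also has its own mark on the stretch: C3-C5 is half changed at 52% of the stretch of the path in which the bonds change, and S7-C4 is half changed at 53% of that stretch.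

The shape of the whole profile is the remaining question. The path has a single stage.

Past the saddle point the eye returns to the same pair of distances. At 75% of the stretch of the path in which the bonds change the electronic energy at B3LYP-D3(BJ)/def2-SVP in the gas phase is 27.0 kcal/mol below the complex of the two partners, with C3-C5 at 1.70 Å (bond order 0.98), S7-C4 at 2.16 Å (0.85). At 75% of that stretch the path is not yet at its end: the energy there lies 48.5 kcal/mol above the minimum at the product end of the path. The calculation gives a reaction energy of -75.5 kcal/mol in electronic energy between the minima at the two ends of the path at B3LYP-D3(BJ)/def2-SVP in the gas phase. On the same geometries the more reliable ωB97M-V/def2-TZVP gives this step a reaction energy of -83.6 kcal/mol.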